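`C[C:8](C)=[N+:5]=[N-:1].Clc1ccc(C[C:9]#[CH:3])cc1`

Two methyl groups sit on C8, the carbon end of the diazo unit, and the only other atom bonded to C8 is N5. N5 carries the formal positive charge and N1, at the other end of the unit, the formal negative charge; N1 bears no substituent. In the alkyne, C3 bears a hydrogen, while C9 bears a methylene group that leads to a benzene ring with chlorine para to that methylene. The reaction as drawn is `C[C:8](C)=[N+:5]=[N-:1].Clc1ccc(C[C:9]#[CH:3])cc1>>C[C:8]1(C)[N:5]=[N:1][C:9](Cc2ccc(Cl)cc2)=[CH:3]1`. As drawn, from left to right, this step is a 1,3-dipolar cycloaddition of a diazo compound to an alkyne.

The diazo unit brings three atoms, C8, N5 and N1, and the alkyne brings two, C3 and C9, so a ring of five atoms closes. Two bonds form: C8-C3 joins the carbon with the two methyl groups to the carbon with the hydrogen, and N1-C9 joins the bare nitrogen end to the carbon with the methylene group. C8-N5 drops to a single bond. C3-C9, a triple bond as drawn, stands as a double bond in the new ring, and N1 and N5 are joined by a double bond there. Both methyl groups stay on C8, now a ring atom, and the chlorinated benzene ring with its methylene stays outside the new ring, on C9.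

In what follows, energies are given in electronic energy at B3LYP-D3(BJ)/def2-SVP in the gas phase and a barrier is counted from the complex of the two partners, unless something else is named. Likewise, the charges are IAO charges and the bond orders are of Wiberg's kind, in the IAO basis.

Where does the transition state lie? The transition state is reached at 29% of the stretch of the path in which the bonds change. How far have the bond changes come at that point? Judged by how far the bond changes have come at the transition state, 24% on average (under 40% early, over 60% late), the transition state is early; the per cent of the stretch says where it lies on the way, which is another measure. How high does the transition state stand? The calculation finds an 18.2 kcal/mol barrier in electronic energy above the complex of the two partners at B3LYP-D3(BJ)/def2-SVP in the gas phase. Beside it stands a 19.1 kcal/mol barrier in electronic energy above the complex of the two partners at ωB97M-V/def2-TZVP//B3LYP-D3(BJ)/def2-SVP in the gas phase.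

Along the route, the path runs in one stage. The atoms to watch are C8 and C3, and N1 and C9: 49% of the way along the stretch of the path in which the bonds change, the electronic energy at B3LYP-D3(BJ)/def2-SVP in the gas phase lies 10.7 kcal/mol above the complex of the two partners; C8-C3 measures 1.99 Å (bond order 0.60), N1-C9 measures 2.18 Å (0.47). Then, for C8-C3 and N1-C9 once more, 97% of the way along that stretch, the energy lies at -40.2 kcal/mol; C8-C3 measures 1.56 Å (bond order 0.98), N1-C9 measures 1.59 Å (0.95). From the point at 97% of that stretch the energy has 8.2 kcal/mol yet to fall to the minimum at the product end of the path. In the calculation, the step has a reaction energy that comes to -48.4 kcal/mol in electronic energy between the minima at the two ends of the path at B3LYP-D3(BJ)/def2-SVP in the gas phase.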